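`C=C[C:1]#[N+:4][O-:6].COC(=O)[C:7]#[C:5]C(F)(F)F`

The bonds that have to be made are C1-C7 and O6-C5, in the reaction `C=C[C:1]#[N+:4][O-:6].COC(=O)[C:7]#[C:5]C(F)(F)F>>C=C[c:1]1[n:4][o:6][c:5](C(F)(F)F)[c:7]1C(=O)OC`. The step drawn here, read from left to right, is a 1,3-dipolar cycloaddition of a nitrile oxide to an alkyne. Neither of the two reactants loses an atom, and no bond between labelled atoms is cleaved outright. The nitrile oxide `C=C[C:1]#[N+:4][O-:6]` is a chain of three labelled atoms: C1 is joined to N4 by a triple bond, and N4, with a formal positive charge, is joined to O6, with a formal negative charge. C1 also bears a vinyl group, whose two carbons carry no labels and whose double bond stands unchanged on both sides of the arrow. The alkyne `COC(=O)[C:7]#[C:5]C(F)(F)F` has its triple bond between C7 and C5, and neither of these carbons bears hydrogen. C7 bears a methyl ester group, attached through its carbonyl carbon, and C5 bears a trifluoromethyl group. The drawn pairing joins the carbon end of the nitrile oxide to the ester-bearing alkyne carbon and its oxygen end to the alkyne carbon with the trifluoromethyl group. The triple bonds C1-N4 and C7-C5 are both lost as such, and each of these atom pairs stays bonded as part of a ring. N4 and O6 also remain bonded to each other. The product `C=C[c:1]1[n:4][o:6][c:5](C(F)(F)F)[c:7]1C(=O)OC` is an isoxazole, a neutral five-membered ring closed by the new bonds C1-C7 and O6-C5. In this ring C1 carries the vinyl group, C7 the ester group and C5 the trifluoromethyl group.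

Both barriers are electronic energies in the gas phase, counted from the separated molecules, on geometries from B3LYP-D3(BJ)/def2-SVP. At M06-2X/def2-TZVP this step's barrier is 12.6 kcal/mol, at ωB97M-V/def2-TZVP 9.6 kcal/mol: a move by -3.0 kcal/mol. The class's own record, 107 steps computed alike: a median move of -2.9 kcal/mol, eight of ten from -3.8 kcal/mol to -1.5 kcal/mol: this step lies inside that span. What to allow for on a next step of this class computed alike: 1.4 kcal/mol around the barrier at M06-2X/def2-TZVP with the class's median added, as in eight of ten or more of these steps. Tried on this step: 9.7 kcal/mol expected, 9.6 kcal/mol found at ωB97M-V/def2-TZVP: off by 0.1 kcal/mol, inside the allowance.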